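Six atoms make up the ring in which the bonds change, and the drawn reaction names them: `C/[CH:9]=[CH:1]/[CH:3]=[CH2:2].C1COC([CH:4]=[O:7])O1>>C[C@H:9]1[CH:1]=[CH:3][CH2:2][O:7][C@H:4]1C1OCCO1`. As drawn, from left to right, this step is a hetero-Diels-Alder reaction of a diene with a heterodienophile. Read along the ring, they run C9, C1, C3, C2, O7, C4 and back to C9. The new bonds are two: C9-C4 forms and C2-O7 forms. In the same step, C1-C3 rises to a double bond, C9-C1 drops to a single bond, C3-C2 drops to a single bond and C4-O7 drops to a single bond. The methyl group stays on C9, and the five-membered ring with its two oxygens stays on C4. The transition state is endo.

A sceptic stops at the phrase "the barrier". How high is it? Counted from what? Does the figure stay put when the level changes? Each answer depends on the terms of the count, and they are these: unless the sentence names something else, read every energy as electronic energy at ωB97M-V/def2-TZVP on geometries from B3LYP-D3(BJ)/def2-SVP in the gas phase and every barrier as measured from the separated molecules. On those terms the calculation arrives at a barrier that comes to 20.4 kcal/mol above the separated molecules, in electronic energy at ωB97M-V/def2-TZVP//B3LYP-D3(BJ)/def2-SVP in the gas phase.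

What happens when the count begins elsewhere? The two partners also form a complex, a minimum at the reactant end of the path. The same saddle point then carries a barrier that comes to 21.9 kcal/mol above the complex of the two partners, in electronic energy at ωB97M-V/def2-TZVP//B3LYP-D3(BJ)/def2-SVP in the gas phase. How far apart do the two zeros lie at the level of the geometries? Counted from the complex of the two partners the barrier in electronic energy at B3LYP-D3(BJ)/def2-SVP in the gas phase is 3.4 kcal/mol higher than counted from the separated molecules. Keep basis-set superposition in mind: with a double-zeta basis, partners that sit close use each other's basis functions, so the complex and the saddle point both come out a few kcal/mol too low relative to the separated molecules.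

Now the level of theory. The geometries stay as they are, and the energy evaluated on them changes. What does each level give? The barrier in electronic energy above the separated molecules in the gas phase, always with the saddle point and the minima on both sides as optimised at B3LYP-D3(BJ)/def2-SVP, comes to 14.4 kcal/mol at B3LYP-D3(BJ)/def2-SVP, 19.4 kcal/mol at B3LYP-D3(BJ)/def2-TZVP, 16.3 kcal/mol at M06-2X/6-31G(d), 20.5 kcal/mol at M06-2X/def2-TZVP and 20.4 kcal/mol at ωB97M-V/def2-TZVP.

Each of these has to be read against the geometry's own level. One comparison keeps the functional: from B3LYP-D3(BJ)/def2-SVP to B3LYP-D3(BJ)/def2-TZVP//B3LYP-D3(BJ)/def2-SVP the barrier, counted from the separated molecules, rises by 5.0 kcal/mol; both barriers are in electronic energy in the gas phase. A second changes it: from B3LYP-D3(BJ)/def2-SVP to M06-2X/6-31G(d)//B3LYP-D3(BJ)/def2-SVP the barrier, counted from the separated molecules, rises by 1.9 kcal/mol; both barriers are in electronic energy in the gas phase. A third changes it too: from B3LYP-D3(BJ)/def2-SVP to M06-2X/def2-TZVP//B3LYP-D3(BJ)/def2-SVP the barrier, counted from the separated molecules, rises by 6.1 kcal/mol; both barriers are in electronic energy in the gas phase.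

Where does the step lead once the six-membered ring stands? The path ends with a reaction energy of -21.0 kcal/mol between the minima at the two ends of the path, in electronic energy at B3LYP-D3(BJ)/def2-SVP in the gas phase. The step closes with a reaction energy of -23.1 kcal/mol between the minima at the two ends of the path, in electronic energy at ωB97M-V/def2-TZVP//B3LYP-D3(BJ)/def2-SVP in the gas phase.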